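The bonds at stake in `CC[C:8]1=[CH:7][C@H:2]2[N:4]=[N:10][C@:1]1(C)[N:5]=[N:3]2>>CC[c:8]1[c:1](C)[n:10][n:4][cH:2][cH:7]1.[N:3]#[N:5]` are C1-N5 and N3-C2, both of which break, and nothing new is made between atoms that were apart. Look at the starting material as a cage. C1 and C2 are the bridgeheads, and three bridges of two atoms each run between them: N5 and N3, then N10 and N4, then C8 and C7. C1 carries the methyl group, C8 carries the ethyl group, and C2 and C7 each carry a hydrogen. Cut C1-N5 and N3-C2, and the N5-N3 bridge leaves as a molecule of dinitrogen, its two atoms now held by a triple bond. The remaining six atoms, C1, C8, C7, C2, N4 and N10, stay behind as one six-membered ring, with the methyl and ethyl groups on neighbouring ring atoms.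

The step drawn here, read from left to right, is a retro-Diels-Alder loss of dinitrogen from the bicyclic adduct of an azine and an alkyne.

What I want to know is how high the saddle point sits above the cage, and how much that height depends on the method used to work it out. The saddle point and the minima on both sides were optimised at B3LYP-D3(BJ)/def2-SVP in the gas phase, and the other levels are single points on those structures. Does changing the level shift the barrier, and by how much? And what does the whole step release? Energies are given in electronic energy at B3LYP-D3(BJ)/def2-SVP in the gas phase, unless something else is named, and a barrier is counted from the reactant at its lowest located minimum.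

Start with M06-2X/6-311+G(d,p) on those structures. With B3LYP-D3(BJ)/def2-SVP as the reference, M06-2X/6-311+G(d,p)//B3LYP-D3(BJ)/def2-SVP moves the barrier, counted from the reactant at its lowest located minimum, by no more than 0.6 kcal/mol, which counts as about the same, in electronic energy in the gas phase.

Now the barriers themselves. Level after level on the same structures (the saddle point and the minima on both sides, from B3LYP-D3(BJ)/def2-SVP), the barrier in electronic energy above the reactant at its lowest located minimum in the gas phase reads 1.8 kcal/mol at B3LYP-D3(BJ)/def2-SVP, 2.4 kcal/mol at M06-2X/6-311+G(d,p) and 2.8 kcal/mol at PBE0-D3(BJ)/def2-TZVP.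

Then the whole step, with the cage on one side and the six-membered ring and dinitrogen on the other. The calculation arrives at a -59.1 kcal/mol reaction energy at B3LYP-D3(BJ)/def2-SVP in the gas phase, in electronic energy, between the separate, relaxed molecules of the two sides. The next level gives a -61.1 kcal/mol reaction energy at M06-2X/6-311+G(d,p)//B3LYP-D3(BJ)/def2-SVP in the gas phase, in electronic energy, between the separate, relaxed molecules of the two sides. The last level gives a -53.9 kcal/mol reaction energy at PBE0-D3(BJ)/def2-TZVP//B3LYP-D3(BJ)/def2-SVP in the gas phase, in electronic energy, between the separate, relaxed molecules of the two sides.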